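What sits on the reacting atoms? The diene `F/[CH:1]=[CH:3]/[CH:2]=[CH2:4]` carries fluorine on its terminus C1, and its other terminus C4 is a bare methylene end. The inner atoms C3 and C2 bear hydrogen alone. The aldehyde `c1cc(C[CH:9]=[O:8])ccn1` has C9 joined by a double bond to O8, and C9 also holds one hydrogen and a methylene group. That methylene group leads to a pyridine ring, joined at the position across from the ring nitrogen.

Which bonds can form? The two ends of the carbonyl group can meet the two ends of the diene in two ways. The ortho paths, drawn as `F/[CH:1]=[CH:3]/[CH:2]=[CH2:4].c1cc(C[CH:9]=[O:8])ccn1>>F[C@H:1]1[CH:3]=[CH:2][CH2:4][O:8][C@H:9]1Cc1ccncc1`, form C1-C9 and C4-O8. The meta paths, drawn as `F/[CH:1]=[CH:3]/[CH:2]=[CH2:4].c1cc(C[CH:9]=[O:8])ccn1>>F[C@@H:1]1[CH:3]=[CH:2][CH2:4][C@H:9](Cc2ccncc2)[O:8]1`, form C4-C9 and C1-O8. Either way a six-membered ring with one oxygen closes, C3-C2 rises to a double bond and C1-C3, C2-C4 and C9-O8 drop to single bonds. Each way comes in an endo and an exo form that make the same bonds and go by these names: the endo ortho path to `F[C@H]1C=CCO[C@H]1Cc1ccncc1`, the exo ortho path to `F[C@H]1C=CCO[C@@H]1Cc1ccncc1`, the endo meta path to `F[C@@H]1C=CC[C@H](Cc2ccncc2)O1` and the exo meta path to `F[C@H]1C=CC[C@H](Cc2ccncc2)O1`.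

What would one expect from the structures? The forecaster reasoned that fluorine would act as a weak donor through its lone pairs, and that this would raise the density at the far terminus C4. It expected that C9 would bond at C4 and that O8 would close onto C1. The forecaster argued that the ortho paths would lie clearly higher because they would push C9 onto the fluorinated, electron-poorer carbon. Between endo and exo the forecaster expected a slightly lower barrier for endo within each regiochemistry because the pyridine ring could fold over the diene and gain contact. It expected the gap between regiochemistries to be larger than the gap between endo and exo.

Unless the sentence names something else, read every energy as electronic energy at ωB97M-V/def2-TZVP on geometries from B3LYP-D3(BJ)/def2-SVP in the gas phase and every barrier as measured from the separated molecules. On the four barriers: the blind forecast that the barriers would rise in the order the endo meta path, the exo meta path, the endo ortho path and the exo ortho path holds as far as the calculation tells them apart: in rising order of the barrier in electronic energy above the separated molecules at ωB97M-V/def2-TZVP//B3LYP-D3(BJ)/def2-SVP in the gas phase: the endo meta path, 19.8 kcal/mol, and the exo meta path, 20.5 kcal/mol, about the same; the endo ortho path, 23.9 kcal/mol, and the exo ortho path, 24.5 kcal/mol, about the same.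

How far apart do the two meta paths stand? In the calculation, the barrier in electronic energy above the separated molecules at ωB97M-V/def2-TZVP//B3LYP-D3(BJ)/def2-SVP in the gas phase of the endo meta path and that of the exo meta path lie 0.7 kcal/mol apart, which counts as about the same. The endo meta path and the exo meta path lie too close to name a winner. For the two endo paths, the computed result is that the barrier in electronic energy above the separated molecules at ωB97M-V/def2-TZVP//B3LYP-D3(BJ)/def2-SVP in the gas phase of the endo meta path lies 4.1 kcal/mol below that of the endo ortho path. The series as a whole spans a range of 4.7 kcal/mol between the lowest and the highest value of the barrier in electronic energy above the separated molecules at ωB97M-V/def2-TZVP//B3LYP-D3(BJ)/def2-SVP in the gas phase in the series.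

By bond order is meant the Wiberg bond order in the IAO basis, at B3LYP-D3(BJ)/def2-SVP. How far have the forming bonds come at the transition states? On every path the reacting atoms form a ring of six atoms there. The optimised structures have C1-C9 at 2.03 Å and C4-O8 at 2.04 Å at the transition state of the endo ortho path. Here, on average the two forming bonds stand at 42% of their change in bond order. The transition state of the endo ortho path is central.

Then the endo meta structure, with C4-C9 at 2.02 Å and C1-O8 at 2.08 Å at the transition state of the endo meta path. At the transition state of the endo meta path, C4-C9 is further along than C1-O8, and on average the two forming bonds stand at 39% of their change in bond order at the transition state of the endo meta path. The transition state of the endo meta path is early.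

The exo forms come next. One has C1-C9 at 2.05 Å and C4-O8 at 2.03 Å at the transition state of the exo ortho path. For this structure, on average the two forming bonds stand at 41% of their change in bond order. The transition state of the exo ortho path is central. The other has C4-C9 at 2.06 Å and C1-O8 at 2.06 Å at the transition state of the exo meta path. C4-C9 is further along than C1-O8 at the transition state of the exo meta path, and on average the two forming bonds stand at 38% of their change in bond order at the transition state of the exo meta path. The transition state of the exo meta path is early.

How evenly do the two forming bonds run across the series? In rising order of the synchronicity at the transition state: the endo meta path, 0.73, and the exo meta path, 0.78, about the same; the endo ortho path, 0.87, and the exo ortho path, 0.88, about the same.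

What energy separates the two molecules from each product? In the calculation, in rising order of the reaction energy in electronic energy between the separate, relaxed molecules of the two sides at ωB97M-V/def2-TZVP//B3LYP-D3(BJ)/def2-SVP in the gas phase: the exo meta path, -38.2 kcal/mol; the endo meta path, -36.1 kcal/mol; the exo ortho path, -30.1 kcal/mol, and the endo ortho path, -30.0 kcal/mol, about the same.

Does the reaction energy go along with the barrier here?

Among the four paths, in every pair that differs in both, the lower barrier in electronic energy above the separated molecules at ωB97M-V/def2-TZVP//B3LYP-D3(BJ)/def2-SVP in the gas phase goes with the lower reaction energy between the separate, relaxed molecules of the two sides.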